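`[CH2:9]=[N+:2]=[N-:3].COC(=O)C1=CC(=O)[CH:6]=[CH:7]C1=O`

Five atoms carry every change here: C9, N2, N3, C7 and C6, and at the saddle point they form a ring of five atoms. I start from the two molecules. One is `[CH2:9]=[N+:2]=[N-:3]`, three heavy atoms in a row, with the methylene carbon C9 at one end and N3 at the other. The other is `COC(=O)C1=CC(=O)[CH:6]=[CH:7]C1=O`, a six-membered ring with two ketone groups and an ester group. It has two ring double bonds. I pick the one that bears only hydrogens, C6-C7. The ester sits on the other one, and that one stays as it is.

Now I join the ends. C9-C6 forms. N3-C7 forms. Two new bonds, and a new ring closes onto the old one. What happens inside? C6-C7 drops to a single bond. C9-N2 drops to a single bond. I write the result: `COC(=O)C1=CC(=O)[C@H:6]2[CH2:9][N:2]=[N:3][C@H:7]2C1=O`. C6 and C7 are now the shared edge of two rings, and each still holds one hydrogen. The methylene group is now a ring member between C6 and N2.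

That settles the bonds. The open questions are energies. How high is the saddle point above the two free molecules? How does the product compare with them? And how does the answer depend on the level chosen for the energy? The saddle point and the minima on both sides were optimised at B3LYP-D3(BJ)/def2-SVP, and every other level is a single point on those structures.

I fix the convention before any number: energies are given in electronic energy at B3LYP-D3(BJ)/def2-SVP in the gas phase, unless something else is named, and a barrier is counted from the separated molecules. With the geometry's own level I get a barrier of 6.0 kcal/mol in electronic energy above the separated molecules at B3LYP-D3(BJ)/def2-SVP in the gas phase. For the product side I get a reaction energy of -26.6 kcal/mol in electronic energy between the separate, relaxed molecules of the two sides at B3LYP-D3(BJ)/def2-SVP in the gas phase.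

Next I take the level without the added term and with another basis set. It yields a barrier of 11.5 kcal/mol in electronic energy above the separated molecules at B3LYP/6-31G(d)//B3LYP-D3(BJ)/def2-SVP in the gas phase. As for the shift, set against B3LYP-D3(BJ)/def2-SVP, B3LYP/6-31G(d)//B3LYP-D3(BJ)/def2-SVP raises the barrier, counted from the separated molecules, by 5.5 kcal/mol, both in electronic energy in the gas phase. The product side comes out as a reaction energy of -24.0 kcal/mol in electronic energy between the separate, relaxed molecules of the two sides at B3LYP/6-31G(d)//B3LYP-D3(BJ)/def2-SVP in the gas phase.

Then I return to the starting method with the other basis set. Here the calculation finds a barrier of 7.7 kcal/mol in electronic energy above the separated molecules at B3LYP-D3(BJ)/def2-TZVP//B3LYP-D3(BJ)/def2-SVP in the gas phase. Set against B3LYP-D3(BJ)/def2-SVP, B3LYP-D3(BJ)/def2-TZVP//B3LYP-D3(BJ)/def2-SVP raises the barrier, counted from the separated molecules, by 1.7 kcal/mol, both in electronic energy in the gas phase. The product side gives a reaction energy of -22.6 kcal/mol in electronic energy between the separate, relaxed molecules of the two sides at B3LYP-D3(BJ)/def2-TZVP//B3LYP-D3(BJ)/def2-SVP in the gas phase.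

I keep that basis set and change the method. The saddle point now stands at a barrier of 10.2 kcal/mol in electronic energy above the separated molecules at M06-2X/def2-TZVP//B3LYP-D3(BJ)/def2-SVP in the gas phase. Set against B3LYP-D3(BJ)/def2-SVP, M06-2X/def2-TZVP//B3LYP-D3(BJ)/def2-SVP raises the barrier, counted from the separated molecules, by 4.2 kcal/mol, both in electronic energy in the gas phase. One number remains, for the product, and it is a reaction energy of -29.0 kcal/mol in electronic energy between the separate, relaxed molecules of the two sides at M06-2X/def2-TZVP//B3LYP-D3(BJ)/def2-SVP in the gas phase.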